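Start with what sits on the reacting atoms in `C1COC(/[CH:3]=[S+:5]/[O-:4])O1.C[C:2]#[C:7]Br>>C[C:2]1=[C:7](Br)[C@@H:3](C2OCCO2)[S:5][O:4]1`. As drawn, from left to right, this step is a 1,3-dipolar cycloaddition of a sulfine (a thiocarbonyl oxide) to an alkyne. On the sulfine, C3 carries one hydrogen and a dioxolane ring, joined through the ring carbon that stands between the two ring oxygens. That acetal carbon is the direct neighbour of C3. S5 carries nothing beyond C3 and O4, and O4 is bonded to S5 alone. The drawing puts a formal positive charge on S5 and a formal negative charge on O4, with a double bond from C3 to S5. C3, S5 and O4 make up the chain that the alkyne has to bridge. On the alkyne, each of the two reacting carbons carries one group: C2 bears a methyl group and C7 bears a bromine. The two dioxolane oxygens carry no labels, and the ring is drawn the same on both sides of the arrow.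

Now the bonds. Two new bonds form, and both link the two molecules. C3-C7 forms between the carbon end of the sulfine and the alkyne carbon that bears the bromine. O4-C2 forms between the oxygen end of the sulfine and the alkyne carbon that bears the methyl group. C3-S5 drops to a single bond. C7-C2 goes from a triple bond to a double bond. O4-S5 is drawn as a single bond on both sides, and the formal charges on S5 and O4 are gone in the product. At the saddle point the reacting atoms form a ring of five atoms: C3, S5, O4, C2 and C7.

In the product, O4 is bonded to S5 and C2, S5 to C3, C3 to C7, and C7 to C2 through the double bond, which closes the ring. The bromine stays on C7 and the methyl group stays on C2. O4 is also bonded to C2, so this double bond carries an oxygen and a methyl group at one end, and a bromine at the other. C3 is now a stereocentre, with its hydrogen, the dioxolane ring, S5 and C7 around it. S5 is a neutral sulfur held between C3 and O4.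

Energies are electronic, at B3LYP-D3(BJ)/def2-SVP in the gas phase, counted from the complex of the two partners; how far a bond has come means the share made of its change in Wiberg bond order between the path's two ends. The step has a barrier of 18.1 kcal/mol and a reaction energy of -65.7 kcal/mol. The saddle point in numbers: C3-C7 2.25 Å (bond order 0.32) and O4-C2 2.23 Å (bond order 0.26). There the two forming bonds have come 28% of their way on the mean; in its class, 405 steps computed alike, the median is 30% and eight of ten lie between 28% and 31%: this step lies at the lower edge of that span, within a point of its end. These steps split at their median reaction energy, -57.5 kcal/mol: the more downhill half has its saddle points at a median of 29%, the other half at 30%: within a point of each other: in this class the two halves do not part; this step is of the more downhill half. Three classes, computed alike and ordered by their median reaction energies, each with that median and, behind it, the median of how far the bonds have come at its saddle points: this step's own class, 405 steps: -57.5 kcal/mol, 30%; 94 steps of the kind a six-electron ring closure of a dienylketene to a cyclohexa-2,4-dienone: -28.2 kcal/mol, 28%; 152 steps of the kind a [1,5]-sigmatropic shift of a silyl group around a cyclopentadiene ring: +1.4 kcal/mol, 51%. Eight of ten or more of the steps of this step's class keep within 2 points of its median; allow for as much on a next step of the class. Oxidised sulfur needs a larger basis than def2-SVP. On the same geometries the more reliable ωB97M-V/def2-TZVP gives this step a barrier of 25.5 kcal/mol and a reaction energy of -56.9 kcal/mol. At ωB97M-V/def2-TZVP the median reaction energy for this step's class would be about -50 kcal/mol in place of -57.5 kcal/mol.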